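Drawing first, groups on the reacting atoms: `COC(=O)[C:1]1=[CH:6][CH:9]=[CH:2]C1.CC(=O)OC[CH:5]=[O:8]>>COC(=O)[C@@:1]12C[C@@H:2]([CH:9]=[CH:6]1)[C@@H:5](COC(C)=O)[O:8]2`. C1 carries the ester group and sits in the five-membered ring, double-bonded to C6. C2 is the other end of the diene and is bonded to the ring methylene. C5 is the aldehyde carbon, double-bonded to O8 and carrying the acetoxymethyl group.

As drawn, from left to right, this step is a hetero-Diels-Alder reaction of a diene with a heterodienophile.

C2-C5 and C1-O8 are the new bonds. C5-O8 drops to a single bond, and so do C6-C1 and C2-C9, while C9-C6 rises to a double bond. At the transition state the reacting atoms form a ring of six atoms, with the endo shape and with the carbonyl of the ester group on C1 turned s-trans to the C6-C1 double bond.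

The forecaster reasoned that the ester group on C1 would withdraw electrons from the diene, the wrong direction for attacking an electron-poor carbonyl. It expected an unactivated aldehyde to be a reluctant dienophile with a strong, polarized pi bond. The forecaster concluded that neither partner would be strongly activated for the other. It expected a barrier above that of an ordinary all-carbon cycloaddition. Two pi bonds should be traded for two sigma bonds, and the conjugation of the ester with the diene should be lost. The forecaster reasoned that the strong carbonyl pi bond would make the step less downhill than its all-carbon analogues.

Now, how high is the climb? Convention for these notes: unless something else is named, barriers are counted from the separated molecules and given in electronic energy, in the gas phase, at ωB97M-V/def2-TZVP//B3LYP-D3(BJ)/def2-SVP.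

This saddle point comes out with a barrier of 20.5 kcal/mol at ωB97M-V/def2-TZVP//B3LYP-D3(BJ)/def2-SVP in the gas phase, in electronic energy, above the separated molecules. On the height of the saddle point, the blind forecast of 27.0 kcal/mol for the barrier in electronic energy above the separated molecules at ωB97M-V/def2-TZVP//B3LYP-D3(BJ)/def2-SVP in the gas phase came out 6.5 kcal/mol too high.

The other starting point is the complex that the two partners form, and from there the calculation has a barrier of 25.2 kcal/mol at ωB97M-V/def2-TZVP//B3LYP-D3(BJ)/def2-SVP in the gas phase, in electronic energy, above the complex of the two partners. Counted from the complex of the two partners the barrier in electronic energy at B3LYP-D3(BJ)/def2-SVP in the gas phase is 7.9 kcal/mol higher than counted from the separated molecules. One caution: in a basis of this size each partner borrows the other's basis functions once the two are close, which lowers the complex and the transition state by a few kcal/mol against the separated molecules (basis-set superposition).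

Next, the same geometries at other levels: one set of structures, the saddle point and the minima on both sides as optimised at B3LYP-D3(BJ)/def2-SVP, gives a barrier in electronic energy above the separated molecules in the gas phase of 16.6 kcal/mol at B3LYP-D3(BJ)/def2-SVP, 22.1 kcal/mol at M06-2X/def2-TZVP, 13.9 kcal/mol at PBE0-D3(BJ)/def2-SVP, 18.9 kcal/mol at ωB97X-D/def2-SVP and 20.5 kcal/mol at ωB97M-V/def2-TZVP. Taking these one at a time, going from B3LYP-D3(BJ)/def2-SVP to M06-2X/def2-TZVP//B3LYP-D3(BJ)/def2-SVP, in electronic energy in the gas phase, raises the barrier, counted from the separated molecules, by 5.5 kcal/mol. Then, going from B3LYP-D3(BJ)/def2-SVP to ωB97X-D/def2-SVP//B3LYP-D3(BJ)/def2-SVP, in electronic energy in the gas phase, raises the barrier, counted from the separated molecules, by 2.3 kcal/mol. Also, going from B3LYP-D3(BJ)/def2-SVP to PBE0-D3(BJ)/def2-SVP//B3LYP-D3(BJ)/def2-SVP, in electronic energy in the gas phase, lowers the barrier, counted from the separated molecules, by 2.7 kcal/mol.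

Continuum solvent goes last in these notes. For the first pair, going from the gas phase to a conductor-like polarizable continuum model of toluene at B3LYP-D3(BJ)/def2-SVP, in electronic energy, raises the barrier, counted from the separated molecules, by 1.4 kcal/mol, and going from the gas phase to the SMD (solvation model based on density) continuum model of toluene at B3LYP-D3(BJ)/def2-SVP, in electronic energy, raises the barrier, counted from the separated molecules, by 2.3 kcal/mol. For the second pair, going from the gas phase to a conductor-like polarizable continuum model of acetonitrile at B3LYP-D3(BJ)/def2-SVP, in electronic energy, raises the barrier, counted from the separated molecules, by 2.6 kcal/mol, and going from the gas phase to the SMD (solvation model based on density) continuum model of acetonitrile at B3LYP-D3(BJ)/def2-SVP, in electronic energy, raises the barrier, counted from the separated molecules, by 3.1 kcal/mol.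

Where does the step lead? The step ends with a -9.2 kcal/mol reaction energy at ωB97M-V/def2-TZVP//B3LYP-D3(BJ)/def2-SVP in the gas phase, in electronic energy, between the separate, relaxed molecules of the two sides. The blind forecast of -13.0 kcal/mol for the reaction energy in electronic energy between the separate, relaxed molecules of the two sides at ωB97M-V/def2-TZVP//B3LYP-D3(BJ)/def2-SVP in the gas phase came out 3.8 kcal/mol too low. The path has a -4.0 kcal/mol reaction energy at ωB97M-V/def2-TZVP//B3LYP-D3(BJ)/def2-SVP in the gas phase, in electronic energy, between the minima at the two ends of the path. The same two minima show a 2.6 kcal/mol reaction energy at B3LYP-D3(BJ)/def2-SVP in the gas phase, in electronic energy, between the minima at the two ends of the path.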